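A: We stand at the reactant end of the path. The step as drawn is `CCO[CH2:2][C:6][O:1]C>>CCO/[CH:2]=[CH:6]\[O:1]C`.

B: Take the left side for me. What is bonded to what?

A: C6 carries no hydrogen. It has two neighbours, C2 and O1, and O1 carries a methyl group. C2 is a methylene carbon with two hydrogens, one of them H2, and it also bears the oxygen of the ethoxy group.

B: And the right side?

A: C2 and C6 are joined by a double bond in the drawing, and each of the two carbons has one hydrogen and one oxygen. The former H2 stands on C6 there. The ethoxy group stays on C2, and the methoxy group stays on C6.

B: Which bonds must change to get from one drawing to the other?

A: H2-C2 breaks and H2-C6 forms. C2-C6 rises to a double bond.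

B: How would you name the step?

A: The step drawn here, read from left to right, is a 1,2-shift of hydrogen in a singlet carbene.

B: Before any number comes in, what are the terms?

A: Unless something else is named, an energy here is an electronic energy at B3LYP-D3(BJ)/def2-SVP in the gas phase and a barrier is counted from the minimum at the reactant end of the path. By bond order is meant the Wiberg bond order in the IAO basis.

B: Which atom do I watch along the path?

A: H2, the atom that travels from C2 to C6. The two oxygens and their groups keep their places in the drawing.

B: Where does H2 stand on the way up, between C2 and C6?

A: Look at H2-C6 and H2-C2: at 24% of the stretch of the path in which the bonds change, the electronic energy at B3LYP-D3(BJ)/def2-SVP in the gas phase is 8.5 kcal/mol above the minimum at the reactant end of the path, with H2-C6 at 1.61 Å (bond order 0.16), H2-C2 at 1.18 Å (0.74).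

B: Where does the transition state lie?

A: The transition state comes at 47% of the stretch of the path in which the bonds change.

B: And how far have H2-C2 and H2-C6 come there, taken as a pair?

A: At the transition state the two forming and breaking bonds stand, on average, at 44% of their change in bond order; under 40% counts as early and over 60% as late, so it is central; the per cent of the stretch measures something else, the place on the way.

B: How high is that transition state?

A: The calculation gives a 14.0 kcal/mol barrier above the minimum at the reactant end of the path, in electronic energy at B3LYP-D3(BJ)/def2-SVP in the gas phase. Beside it stands a 14.7 kcal/mol barrier above the minimum at the reactant end of the path, in electronic energy at ωB97M-V/def2-TZVP//B3LYP-D3(BJ)/def2-SVP in the gas phase. The path runs in one stage.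

B: Further on, where does H2 stand between C6 and C2?

A: Take H2-C6 and H2-C2 again: at 89% of the stretch of the path in which the bonds change, the electronic energy at B3LYP-D3(BJ)/def2-SVP in the gas phase is 10.3 kcal/mol below the minimum at the reactant end of the path, with H2-C6 at 1.15 Å (bond order 0.84), H2-C2 at 1.70 Å (0.08). The path goes on beyond the point at 89% of that stretch: the energy there is still 40.2 kcal/mol above the minimum at the product end of the path. The step as drawn comes out at a -50.5 kcal/mol reaction energy between the minima at the two ends of the path, in electronic energy at B3LYP-D3(BJ)/def2-SVP in the gas phase.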